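The bonds at stake in `O=C[C:7]1=[CH:3][C@H:1](c2ccccc2)[N:5]=[N:2][CH2:4]1>>O=C[C:7](/[CH:3]=[CH:1]/c1ccccc1)=[CH2:4].[N:5]#[N:2]` are C1-N5 and C4-N2: two bonds break, and no new pair of atoms becomes bonded. The reactant is a single six-membered ring of four carbons and two adjacent nitrogens, with one carbon-carbon double bond and one nitrogen-nitrogen double bond. C1 is a stereocentre that carries a phenyl group and a hydrogen and stands next to N5, while C4 is a methylene carbon next to N2. The ring's carbon-carbon double bond runs from C3, which bears a hydrogen and is bonded to C1, to C7, which bears an aldehyde group and is bonded to C4. The ring opens at the two named bonds, and N2 and N5 leave as dinitrogen, with a triple bond between them. The other product is an open-chain diene: C1-C3 rises to a double bond, drawn in the (E) form, C7-C4 rises to a double bond with C4 now a terminal methylene end, and C3-C7 drops to a single bond between the two new double bonds.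

For this reaction's class there is a card (the numbers of one class's reactions, counted together), made from 42 reactions that we computed ourselves; as drawn, each is a retro-Diels-Alder loss of dinitrogen from a 3,6-dihydropyridazine to a diene; they all start from a 3,6-dihydropyridazine with groups beside nitrogen and on the double bond; where a reaction has more than one path, the card counts the one that forms the new stereogenic double bond in the (E) form. Electronic energies throughout, at ωB97M-V/def2-TZVP//B3LYP-D3(BJ)/def2-SVP in the gas phase; barriers are measured from the minimum at the reactant end of the path. The card's median barrier is 12.5 kcal/mol, and eight of ten of its barriers lie between 9.9 kcal/mol and 16.7 kcal/mol. For a member left out, the estimate by the others' median lies 2.3 kcal/mol from its calculated barrier on the mean; it comes within two kcal/mol for 45% of the members. For this reaction the estimate, the median of the other members, is 12.6 kcal/mol. 7.8 kcal/mol is the barrier from this reaction's own calculation. This barrier lies under the lower end of the span in which eight of ten of the card's barriers lie. By 4.8 kcal/mol the estimate is too high: a miss larger than the card's mean error, 2.3 kcal/mol. Of the two breaking bonds the card counts, in each reaction, the shorter and the longer; at the saddle point, the card has the shorter breaking bond (C4-N2 here) between 1.66 Å and 1.85 Å in eight of ten reactions and estimates 1.77 Å; calculated: 1.62 Å; the card has the longer breaking bond (C1-N5 here) between 1.85 Å and 1.96 Å in eight of ten reactions and estimates 1.89 Å; calculated: 1.91 Å.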